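The reactant `CC(=O)N(C)c1cccc[c:8]1[O:9][C:4](C)=[S:2]` carries two groups on neighbouring carbons of a benzene ring, and the product is `CC(=O)N(C)c1cccc[c:8]1[S:2][C:4](C)=[O:9]`. As drawn, from left to right, this step is a 1,3 shift of an aryl group from oxygen to sulfur in O-aryl thiono compounds.

The benzene ring has six carbon atoms, four of them bearing hydrogen. In the reactant, C8 is the ring carbon bonded to O9, and the ring carbon next to it bears an amide nitrogen. That nitrogen also carries a methyl group and an acetyl group. O9 bridges C8 and C4. C4 bears a methyl group and is joined to S2 by a double bond, which makes the unit of O9, C4 and S2 a thiono ester group. S2 is a terminal atom with C4 as its sole neighbour, and O9 and C4 lie between it and C8. In the product, S2 is the bridging atom, linking C8 and C4. O9 is now the terminal atom, joined to C4 by a double bond, and C4 still bears its methyl group. The group on C8 is therefore a thiol ester group, an acetyl group on sulfur, and it stands on the ring carbon next to the amide nitrogen. Reactant and product are neutral isomers, and neither carries a formal charge. The C8-S2 bond is new on the product side, and the C8-O9 bond is gone. The O9-C4 bond rises to a double bond, and the C4-S2 bond drops to a single bond.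

One set of geometries, optimised at B3LYP-D3(BJ)/def2-SVP, serves both levels; each reaction energy is taken between the reactant and the product, each at its lowest located minimum; the comparison is of electronic energies in the gas phase. At B3LYP-D3(BJ)/def2-SVP this step's reaction energy is -10.5 kcal/mol; at ωB97M-V/def2-TZVP it is -12.1 kcal/mol: the reaction energy shifts by -1.6 kcal/mol. Over 253 counted steps of this class, shifts run from -1.9 kcal/mol to -1.0 kcal/mol in eight cases of ten, with a median of -1.4 kcal/mol; among those counted, this step lies inside that span. Given a further step of the class, take 1.4 kcal/mol off the value at B3LYP-D3(BJ)/def2-SVP, and the result estimates that step's reaction energy at ωB97M-V/def2-TZVP; 0.5 kcal/mol is the margin (how far that span reaches from its median); that margin is on the change of level alone. For this step the rule yields -10.5 kcal/mol less 1.4 kcal/mol, that is -11.9 kcal/mol, against -12.1 kcal/mol at ωB97M-V/def2-TZVP, a gap of 0.2 kcal/mol, inside the margin; taken over unchanged, the value at B3LYP-D3(BJ)/def2-SVP would lie 1.6 kcal/mol from the one at ωB97M-V/def2-TZVP.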